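The molecule is a three-carbon chain: a methyl group, a methine carbon that bears an aminooxy group, and a methylene carbon that bears a hydrazinyl group. In the step the two groups change places on the neighbouring carbons: `C[CH:9]([O:3]N)[CH2:7][NH:4]N>>C[CH:9]([NH:4]N)[CH2:7][O:3]N`. C9-N4 and C7-O3 form, C9-O3 and C7-N4 break, and the reacting atoms make a ring of four at the transition state.

Reactant end of the path, transition state, product end: in that order, the labelled atoms' IAO charges, at B3LYP-D3(BJ)/def2-SVP, in e: C9 0.12, 0.06, -0.01; O3 -0.34, -0.64, -0.33; C7 -0.15, -0.07, -0.03; N4 -0.31, -0.23, -0.32.

O3 is the oxygen of the aminooxy group, bonded to an amino nitrogen throughout and to a carbon of the chain at either end of the path. In the calculation, at the transition state O3 is more negative than at the reactant end of the path, by 0.30 e, and than at the product end, by 0.31 e.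

Bond by bond, the Wiberg order (IAO basis, at B3LYP-D3(BJ)/def2-SVP) at the reactant end of the path, the transition state, the product end: C9-N4 0.02, 0.59, 0.99; C7-O3 0.03, 0.21, 0.96; C9-O3 0.94, 0.15, 0.03; C7-N4 1.01, 0.65, 0.02.

C9-O3 joins the oxygen to the methine carbon next to the methyl group, and C7-O3 joins the same oxygen to the methylene carbon. Among the four bonds, at the transition state C9-O3, which breaks, has gone through 87% of its change in bond order, the most among the bonds that form or break, and C7-O3, which forms, through 20%, the least.

A synchronicity of 1 would mean that the bonds that form or break (C9-N4, C7-O3, C9-O3 and C7-N4) have all gone through the same share of their change in bond order at the transition state; it is 0.70.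

C7-O3 and C7-N4 make up 32% and 30% of the stretching of the four forming and breaking bonds in the transition state's imaginary mode (774i cm-1): the largest shares.

Two of the changing bonds end at O3, one to each carbon of the ring. The Wiberg orders of an atom's own changing bonds, summed at the reactant end of the path, then at the transition state, then at the product end: O3 (C7-O3 and C9-O3): 0.97, 0.36, 0.99, with its lowest value at the transition state.

Where a labelled atom with two or more changing bonds is more negative at the transition state than at either end of the path, the sum of these bonds' orders is lowest at the transition state, by 0.10 or more against both ends, in 95 of every 100 such atoms in the steps computed for this set as this one was, neither lowest nor highest by that much in 5, and highest in 0; O3 belongs to the 95 with the lowest sum at the transition state.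

For the exchange of the aminooxy and hydrazinyl groups between C9 and C7 the computed path has a barrier in electronic energy above the minimum at the reactant end of the path at ωB97M-V/def2-TZVP//B3LYP-D3(BJ)/def2-SVP in the gas phase that comes to 86.0 kcal/mol.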